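`CC(C)(C)OC(=O)[C@H:2]([C:1]#[CH:8])[O:5][CH:7]=[CH2:4]`

Which bonds change in this step, between which labelled atoms, and how high is its barrier among steps of its kind? As drawn, C2 carries three groups besides its hydrogen: the tert-butyl ester group, the oxygen O5 of a vinyl ether, and the terminal alkyne through C1. The reaction is `CC(C)(C)OC(=O)[C@H:2]([C:1]#[CH:8])[O:5][CH:7]=[CH2:4]>>CC(C)(C)OC(=O)[CH:2]=[C:1]=[CH:8][CH2:4][CH:7]=[O:5]`. As drawn, from left to right, this step is a propargyl Claisen-type [3,3]-sigmatropic rearrangement to an allene.

C2 is the stereocentre of the reactant, and the ester group on it stands outside the set of reacting atoms. O5 joins C2 to C7; C7 bears one hydrogen and is double-bonded to C4, a methylene end. C1 bears no hydrogen and is triple-bonded to C8, the alkyne end with its one hydrogen. Read along the chain, the reacting atoms run C4, C7, O5, C2, C1, C8, and the two ends of that chain, C4 and C8, are the atoms that must join. At the saddle point these six atoms form a ring.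

C4-C8 forms and O5-C2 breaks. In the same step C7-O5 rises to a double bond, C4-C7 drops to a single bond, C2-C1 rises to a double bond, and C1-C8 drops to a double bond. No hydrogen moves: C2, C7 and C8 each bear one on both sides, and C4 bears two. The product `CC(C)(C)OC(=O)[CH:2]=[C:1]=[CH:8][CH2:4][CH:7]=[O:5]` holds two new units: an aldehyde group at C7 and O5, and an allene over C2, C1 and C8, with the ester group on C2 and the new methylene link on C8.

Both barriers are electronic energies in the gas phase, counted from the reactant at its lowest located minimum, on geometries from B3LYP-D3(BJ)/def2-SVP. At B3LYP-D3(BJ)/def2-SVP this step's barrier is 25.4 kcal/mol, at B3LYP-D3(BJ)/def2-TZVP 24.4 kcal/mol: a move by -1.0 kcal/mol. In its class, 112 steps computed alike, the same change comes to -1.1 kcal/mol in the median and to between -1.8 kcal/mol and +0.3 kcal/mol in eight of ten: this step lies inside that span. For a next step of this class computed alike: add the class's median to the barrier at B3LYP-D3(BJ)/def2-SVP and allow for 1.4 kcal/mol: so near the sum came to the barrier at B3LYP-D3(BJ)/def2-TZVP in eight of ten or more of these steps. This step's own sum, 24.3 kcal/mol, misses its barrier at B3LYP-D3(BJ)/def2-TZVP by 0.1 kcal/mol: within the allowance.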